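Of the two bonds that must join these molecules, which one changes first along the path? The reaction as drawn is `FC(F)(F)[C:9]#[N+:6][O-:2].O=S(=O)(c1ccc(Cl)cc1)[C:3]#[N:1]>>O=S(=O)(c1ccc(Cl)cc1)[c:3]1[o:2][n:6][c:9](C(F)(F)F)[n:1]1`. As drawn, from left to right, this step is a 1,3-dipolar cycloaddition of a nitrile oxide to a nitrile. Partner A is `[O-:2][N+:6]#[C:9]C(F)(F)F`, which bears O2, N6 and C9, and partner B is `[N:1]#[C:3]S(=O)(=O)c1ccc(Cl)cc1`, which bears N1 and C3.

In partner A, C9 carries the trifluoromethyl group and is triply bonded to N6, which in turn bears O2 with its formal negative charge. In partner B, C3 is triply bonded to N1 and carries the sulfonyl group, whose sulfur also bears a chlorophenyl ring. Two bonds form, C9-N1 and O2-C3, so each end of the chain O2, N6, C9 is joined to one end of the triple bond of partner B. The product holds a five-membered ring. No bond breaks as drawn, yet C9-N6 and N1-C3, triple in the partners, end up as members of that ring.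

How far apart do the reacting atoms stand at the transition state? They form a ring of five atoms, with C9-N1 at 2.02 Å and O2-C3 at 2.30 Å at the transition state. The path ends with C9-N1 measuring 1.37 Å at the product end of the path and O2-C3 measuring 1.34 Å. By bond order is meant the Wiberg bond order in the IAO basis, by charge the IAO charge, at B3LYP-D3(BJ)/def2-SVP. How far has each new bond come at the saddle point? The bond order of O2-C3 at the transition state, 0.20, is smaller than that of C9-N1, 0.32. C9-N1 has covered 25% of the way to its product bond order at the transition state, and O2-C3 has covered 17% of the way to its product bond order. The two forming bonds have made 21% of their change in bond order on average, and this is an early transition state. As for the sequence, along the path C9-N1 changes before O2-C3, and the path runs in one stage.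

What is happening meanwhile to the bonds already present in the partners? The saddle point has an N6-O2 bond order of 1.41 at the transition state, a C9-N6 bond order of 2.12 and an N1-C3 bond order of 2.63.

Does electron density pass from one partner to the other? Among the frontier orbitals, the gap from the HOMO of partner B to the LUMO of partner A at B3LYP-D3(BJ)/def2-SVP, 7.0 eV, is larger than the gap from the HOMO of partner A to the LUMO of partner B at B3LYP-D3(BJ)/def2-SVP, 5.9 eV. The saddle point has a net charge of -0.01 e on partner A at the transition state and a net charge of 0.01 e on partner B at the transition state.

How high is the climb, and where does the step end? The level is ωB97M-V/def2-TZVP//B3LYP-D3(BJ)/def2-SVP in the gas phase and the energies are given in free energy (harmonic, 1 atm), unless something else is named; a barrier is counted from the complex of the two partners. The calculation gives a barrier of 19.7 kcal/mol in free energy (harmonic, 1 atm) above the complex of the two partners at ωB97M-V/def2-TZVP//B3LYP-D3(BJ)/def2-SVP in the gas phase. For the whole step, the computed result is a reaction energy in free energy (harmonic, 1 atm) between the minima at the two ends of the path at ωB97M-V/def2-TZVP//B3LYP-D3(BJ)/def2-SVP in the gas phase that comes to -52.3 kcal/mol.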